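`CO[C:1]1=[CH:3]C[CH:8]=[CH:2]1.N#C[CH:9]=[CH2:4]`

Two new carbon-carbon bonds have to be made, and the atoms that pair up differ from path to path: C3-C4 and C8-C9 form in the para pairing, C3-C9 and C8-C4 in the meta pairing. On every path C1-C2 rises to a double bond, while C3-C1, C2-C8 and C4-C9 each drop to a single bond. The diene `CO[C:1]1=[CH:3]C[CH:8]=[CH:2]1` carries a methoxy group on C1 and has C3 and C8 as its ends. The alkene `N#C[CH:9]=[CH2:4]` carries a cyano group on C9 and has C4 as its methylene end. In atom labels, the exo para path is `CO[C:1]1=[CH:3]C[CH:8]=[CH:2]1.N#C[CH:9]=[CH2:4]>>CO[C:1]1=[CH:2][C@@H:8]2C[C@H:3]1[CH2:4][C@H:9]2C#N`. Each pairing exists in an exo and an endo form, which gives four paths: exo para gives `COC1=C[C@@H]2C[C@H]1C[C@H]2C#N`, exo meta gives `COC1=C[C@@H]2C[C@@H](C#N)[C@H]1C2`, endo meta gives `COC1=C[C@H]2C[C@@H](C#N)[C@@H]1C2` and endo para gives `COC1=C[C@@H]2C[C@H]1C[C@@H]2C#N`. At each transition state the reacting atoms form a ring of six atoms. Which pairing and which form come with the lowest barrier, and how high is each barrier?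

The bond orders are of Wiberg's kind, in the IAO basis, at B3LYP-D3(BJ)/def2-SVP. How far have the new bonds come at each transition state? The saddle point for the para pairing in its exo form has lengths of 2.08 Å for C3-C4 and 2.51 Å for C8-C9 at the transition state of the exo para path, and on average the two forming bonds stand at 35% of their change in bond order. What follows is electronic energy at ωB97M-V/def2-TZVP on geometries from B3LYP-D3(BJ)/def2-SVP in the gas phase wherever nothing else is named, with each barrier counted from the separated molecules. That path has a 13.9 kcal/mol barrier in electronic energy above the separated molecules at ωB97M-V/def2-TZVP//B3LYP-D3(BJ)/def2-SVP in the gas phase on the exo para path.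

The meta pairing exchanges the partners of C3 and C8. Its exo saddle point shows lengths of 2.36 Å for C3-C9 and 2.08 Å for C8-C4 at the transition state of the exo meta path, and on average the two forming bonds stand at 40% of their change in bond order. The same path has a 15.2 kcal/mol barrier in electronic energy above the separated molecules at ωB97M-V/def2-TZVP//B3LYP-D3(BJ)/def2-SVP in the gas phase on the exo meta path. Its endo counterpart shows lengths of 2.37 Å for C3-C9 and 2.07 Å for C8-C4 at the transition state of the endo meta path, and on average the two forming bonds stand at 39% of their change in bond order. That path comes to a 14.6 kcal/mol barrier in electronic energy above the separated molecules at ωB97M-V/def2-TZVP//B3LYP-D3(BJ)/def2-SVP in the gas phase on the endo meta path. The remaining saddle point, with the para pairing in its endo form, has lengths of 2.00 Å for C3-C4 and 2.67 Å for C8-C9 at the transition state of the endo para path, and on average the two forming bonds stand at 35% of their change in bond order. For this path the calculation gives a 12.8 kcal/mol barrier in electronic energy above the separated molecules at ωB97M-V/def2-TZVP//B3LYP-D3(BJ)/def2-SVP in the gas phase on the endo para path.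

Now the four barriers side by side. Together they span a range of 2.4 kcal/mol between the lowest and the highest value of the barrier in electronic energy above the separated molecules at ωB97M-V/def2-TZVP//B3LYP-D3(BJ)/def2-SVP in the gas phase in the series. The lowest barrier in electronic energy above the separated molecules at ωB97M-V/def2-TZVP//B3LYP-D3(BJ)/def2-SVP in the gas phase in the series is 12.8 kcal/mol, on the endo para path. Between the two para paths, from the endo para path to the exo para path the barrier in electronic energy above the separated molecules at ωB97M-V/def2-TZVP//B3LYP-D3(BJ)/def2-SVP in the gas phase goes up by 1.1 kcal/mol, from 12.8 kcal/mol to 13.9 kcal/mol. The endo para path is favoured over the exo para path, of the paths computed.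

What of the products, measured against the starting molecules? In rising order of the reaction energy in electronic energy between the separate, relaxed molecules of the two sides at ωB97M-V/def2-TZVP//B3LYP-D3(BJ)/def2-SVP in the gas phase: the endo para path, -33.6 kcal/mol, and the exo para path, -33.4 kcal/mol, and the endo meta path, -32.8 kcal/mol, and the exo meta path, -32.7 kcal/mol, about the same.

Which new bond has come further in the para pairing? C3-C4 is further along than C8-C9 at the transition state of the exo para path, and at the transition state of the endo para path, C3-C4 is further along than C8-C9. How evenly do the two new bonds develop across the four saddle points? In rising order of the synchronicity at the transition state: the endo para path, 0.58; the exo para path, 0.70; the endo meta path, 0.80, and the exo meta path, 0.81, about the same. And where do the saddle points stand along the reaction path? The transition state is early in all four paths.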